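To the forecaster, the four-membered lactone `C[C@]1(c2c(F)c(F)c(F)c(F)c2F)CC(=O)O1` looked like a ring that should come apart thermally and without any outside reagent. The labelled drawing `C[C@:7]1(c2c(F)c(F)c(F)c(F)c2F)[CH2:5][C:3](=O)[O:4]1` shows what the ring contains: C7 carries a methyl group and a pentafluorophenyl group, C5 is a methylene carbon, C3 is the carbonyl carbon, and O4 is the ring oxygen that joins C3 to C7. On the product side stand the ketone `C[C:7](=[O:4])c1c(F)c(F)c(F)c(F)c1F` and the ketene `[CH2:5]=[C:3]=O`. To get there C5-C7 breaks and O4-C3 breaks. In the drawn products C5-C3 rises to a double bond and C7-O4 rises to a double bond.

The forecaster reasoned that the step is the reverse of a ketene adding across a carbonyl group. In the adding direction it pictured the carbonyl oxygen attaching to the central ketene carbon at the start, and it pictured the carbon-carbon bond closing only afterwards. Run backwards, the carbon-carbon bond should therefore be clearly open at the saddle point, while the carbon-oxygen bond would be stretched to a smaller degree. From this the forecaster inferred a long distance for the one bond and a much less stretched distance for the other.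

The forecaster expected this uneven opening to leave partial positive character on the ketone carbon and partial negative character on the ketene fragment. It thought that the methyl group would help the positive carbon. The pentafluorophenyl group was thought to pull electron density away and, mistakenly, to offer no conjugative relief (it sits directly on C7 and can conjugate with a positive charge there), so the forecaster expected it to make the step costlier. The forecaster also argued that releasing a ketene should cost energy overall, and it reasoned that this cost would push the barrier up further. As to the look of the saddle point, the forecaster judged that an advanced carbon-carbon cleavage would be balanced by a carbon-oxygen bond still largely in place. Its guess for the position of the transition state was therefore central.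

The geometry comes before the energy. In the optimised lactone the ring holds C5-C7 at 1.55 Å at the reactant end of the path and O4-C3 at 1.37 Å. The saddle point, identified by a single imaginary frequency of 443i cm-1, has C5-C7 at 2.36 Å at the transition state. The forecast of 2.20 Å for C5-C7 came out 0.16 Å too short. The other ring bond stands with O4-C3 at 1.66 Å. For this distance, the forecast of 1.65 Å for O4-C3 came out 0.01 Å too short, which counts as a hit.

Lengths alone do not say how much bonding is left, and for that a definition is needed: by bond order is meant the Wiberg bond order in the IAO basis, by charge the IAO charge, at B3LYP-D3(BJ)/def2-SVP. The two ring bonds that open show a C5-C7 bond order of 0.31 at the transition state and an O4-C3 bond order of 0.55. The two bonds that remain in the fragments show a C5-C3 bond order of 1.36 and a C7-O4 bond order of 1.32. Counted as progress, C5-C7 has made 68% of its change in bond order, and O4-C3 has made 47% of its change in bond order. In the calculation on average the two breaking bonds stand at 57% of their change in bond order. On the position of the saddle point along the path, the blind forecast that the transition state would be central holds: the transition state is central. As to the shape of the path, the path runs in one stage.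

What remains is the height of the climb. For the energies, the level is ωB97M-V/def2-TZVP//B3LYP-D3(BJ)/def2-SVP in the gas phase and the energies are given in electronic energy, unless something else is named; a barrier is counted from the reactant at its lowest located minimum. Between the lactone and its two fragments the calculation finds a 29.2 kcal/mol reaction energy in electronic energy between the separate, relaxed molecules of the two sides at ωB97M-V/def2-TZVP//B3LYP-D3(BJ)/def2-SVP in the gas phase. The ring opening itself has a barrier of 55.7 kcal/mol in electronic energy above the reactant at its lowest located minimum at ωB97M-V/def2-TZVP//B3LYP-D3(BJ)/def2-SVP in the gas phase. The blind forecast of 55.0 kcal/mol for the barrier in electronic energy above the reactant at its lowest located minimum at ωB97M-V/def2-TZVP//B3LYP-D3(BJ)/def2-SVP in the gas phase came out 0.7 kcal/mol too low, which counts as a hit.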